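The forecaster thought of the sulfur and of the carbon that bears the bromine before anything else. The step in question is `C[S:3]C.c1ccc(C[CH2:4][Br:9])cc1>>C[S+:3](C)[CH2:4]Cc1ccccc1.[Br-:9]`. As drawn, from left to right, this step is a bimolecular alkylation of a sulfide by an alkyl halide to a sulfonium salt. Partner A is `C[S:3]C`, which bears S3, and partner B is `[Br:9][CH2:4]Cc1ccccc1`, which bears C4 and Br9.

S3 carries two methyl groups. C4 is a methylene end bonded to Br9, and one further carbon stands between C4 and the phenyl ring. S3-C4 forms and C4-Br9 breaks, so two neutral molecules give a sulfonium ion and a bromide anion.

The forecaster pictured S3 attacking C4 from the side opposite Br9. It reasoned that C4-Br9 would stretch and that the bromide would leave. The forecaster thought that bromide would be a good leaving group with an easily stretched bond. The two methyl groups on S3 should not block the way to a primary carbon. The forecaster reasoned that a phenyl ring one carbon removed from C4 would give the transition state little help. It argued that a polar surrounding would ease the charges growing between neutral partners, but it assumed that the cost of making one bond and breaking another at a saturated carbon would remain. It expected a displacement fairly symmetric in bond order and a central transition state. It guessed one figure for the barrier above the complex, and it guessed one distance for each of S3-C4 and C4-Br9.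

What has to be settled before any of this can be tested? The shape of the path comes ahead of everything else, since a length at a saddle point means nothing until the saddle point is known. Does anything stand between the two ends? The path has a single stage. Is the saddle point a true one? The optimised structure has a single imaginary frequency of 373i cm-1.

Now the bond that must break. What is its starting length? The calculation shows C4-Br9 measuring 1.99 Å at the reactant end of the path. The saddle point has C4-Br9 measuring 2.51 Å at the transition state; the forecast of 2.50 Å for C4-Br9 was 0.01 Å too short, which counts as a hit.

What about the bond that forms? Its finished form has S3-C4 measuring 1.84 Å at the product end of the path. The computed saddle point has S3-C4 measuring 2.55 Å at the transition state; the forecast of 2.45 Å for S3-C4 was 0.10 Å too short, which counts as a hit.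

Lengths alone leave open how far each bond has changed, and for that a measure of bonding is needed. The charges are IAO charges and the bond orders are of Wiberg's kind, in the IAO basis, at B3LYP-D3(BJ)/ma-def2-SVP (with p functions on hydrogen). The saddle point carries an S3-C4 bond order of 0.34 at the transition state and a C4-Br9 bond order of 0.48. S3-C4 stands at 36% of its change in bond order, and C4-Br9 stands at 51% of its change in bond order. The two forming and breaking bonds have made 43% of their change in bond order on average. The blind forecast that the transition state would be central holds: the saddle point is central.

Where has the charge gone at that point? S3 carries a charge of 0.04 e on S3 at the reactant end of the path and a charge of 0.25 e on S3 at the transition state. Br9 carries a charge of -0.15 e on Br9 at the reactant end of the path and a charge of -0.62 e on Br9 at the transition state. Counted over whole molecules, partner A has given up 0.28 e of charge at the transition state, and partner B has taken up 0.28 e of charge at the transition state.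

Which pairing of frontier orbitals is open to the two partners? The gap from the HOMO of partner B to the LUMO of partner A at B3LYP-D3(BJ)/ma-def2-SVP (with p functions on hydrogen), 7.3 eV, is larger than the gap from the HOMO of partner A to the LUMO of partner B at B3LYP-D3(BJ)/ma-def2-SVP (with p functions on hydrogen), 5.6 eV.

That leaves the energies, and a sceptic wants their terms stated ahead of any figure. Unless something else is named, an energy here is an electronic energy at B3LYP-D3(BJ)/def2-TZVP on geometries from B3LYP-D3(BJ)/ma-def2-SVP (with p functions on hydrogen) in a conductor-like polarizable continuum model of acetonitrile, and a barrier is counted from the complex of the two partners; the geometries were optimised in that medium too. What does it cost to bring each partner into its shape at the saddle point? The electronic distortion energy of partner B at B3LYP-D3(BJ)/ma-def2-SVP (with p functions on hydrogen) in a conductor-like polarizable continuum model of acetonitrile, 23.4 kcal/mol, is larger than that of partner A, 0.1 kcal/mol. What comes back from their contact? The calculation has an electronic interaction energy of -13.3 kcal/mol between the two distorted partners at the transition state at B3LYP-D3(BJ)/ma-def2-SVP (with p functions on hydrogen) in a conductor-like polarizable continuum model of acetonitrile. And how do the two ends of the path compare? They are separated by a -11.2 kcal/mol reaction energy in electronic energy between the minima at the two ends of the path at B3LYP-D3(BJ)/def2-TZVP//B3LYP-D3(BJ)/ma-def2-SVP (with p functions on hydrogen) in a conductor-like polarizable continuum model of acetonitrile.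

Two heights remain to be read. One is a barrier in electronic energy above the separated molecules at B3LYP-D3(BJ)/ma-def2-SVP (with p functions on hydrogen) in a conductor-like polarizable continuum model of acetonitrile that comes to 10.3 kcal/mol. The other is a barrier in electronic energy above the complex of the two partners at B3LYP-D3(BJ)/def2-TZVP//B3LYP-D3(BJ)/ma-def2-SVP (with p functions on hydrogen) in a conductor-like polarizable continuum model of acetonitrile that comes to 15.0 kcal/mol; the blind forecast of 22.0 kcal/mol for the barrier in electronic energy above the complex of the two partners at B3LYP-D3(BJ)/def2-TZVP//B3LYP-D3(BJ)/ma-def2-SVP (with p functions on hydrogen) in a conductor-like polarizable continuum model of acetonitrile was 7.0 kcal/mol too high.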